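Notes to self on the methyl shift in `C[N+:6]1([CH3:8])[C@H](C#N)[CH-:3]1`, which gives `C[N:6]1[C@H](C#N)[C@@H:3]1[CH3:8]`.

What the drawing shows. The reactant is a three-membered ring made of N6, C3 and a carbon that bears the cyano group. N6 carries a formal positive charge and two methyl groups, one of which is C8. C3 carries the formal negative charge and sits directly next to N6, so plus and minus are on neighbouring ring atoms. The cyano group is on the other ring carbon, which is bonded to both N6 and C3. In the product the ring is intact, N6 is neutral with one methyl group, and C8 sits on C3.

Bookkeeping, then. C8-N6 breaks. C8-C3 forms. N6 and C3 are bonded to each other, so the three reacting atoms C8, N6 and C3 make a ring of three atoms at the saddle point. Nothing else in the drawing changes its bonding.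

Questions to put to the calculation. How long are the two bonds to C8 at the saddle point? How far has each changed? What happens to the charges on C3 and N6? Does the saddle point look like the reactant or like the product?

Geometry. For reference, the calculation gives C8-N6 measuring 1.48 Å in the reactant as the data set optimised it, and on the other side C8-C3 measuring 1.51 Å in the product as the data set optimised it. The saddle point has 1.78 Å for C8-N6 and 2.01 Å for C8-C3 at the transition state.

Bond orders next; a note on definitions: the bond orders are of Wiberg's kind, in the IAO basis and the charges are IAO charges, at B3LYP-D3(BJ)/def2-SVP on the data set's geometries. The calculation gives a bond order of 0.57 for C8-N6 at the transition state and a bond order of 0.39 for C8-C3. As shares of the change: C8-N6 has made 42% of its change in bond order, and C8-C3 has made 36% of its change in bond order. Averaged, the two forming and breaking bonds have made 39% of their change in bond order on average. On the look of the saddle point: the transition state is early.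

Charges, to see what the formal plus and minus amount to. The calculation puts C3 with a charge of -0.45 e in the reactant as the data set optimised it and N6 with a charge of 0.05 e. The other picture has C3 with a charge of -0.32 e at the transition state and N6 with a charge of -0.15 e. For the methyl carbon itself the calculation gives C8 with a charge of -0.28 e in the reactant as the data set optimised it, and then C8 with a charge of -0.23 e at the transition state.

Now the energies. Convention: barriers are counted from the reactant as the data set optimised it; unless something else is named they are given in electronic energy with zero-point energy, in the gas phase, at B97-D3/def2-mSVP. Bond orders, charges and any energy named at B3LYP-D3(BJ)/def2-SVP are ours, on the geometries of the data set of Grambow, Pattanaik and Green; the energies at B97-D3/def2-mSVP are that set's own; it checked that the motion of the imaginary mode fits the bonds that change, and it reports no path followed down from the saddle point. The data set lists this step in the opposite direction: the side told here as the reactant is the one that it lists as the product, and the barrier told here is counted from the data set's own energies of the saddle point and of that side.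

How high is the climb? The calculation gives a barrier of 46.0 kcal/mol in electronic energy with zero-point energy at B97-D3/def2-mSVP in the gas phase (above the reactant as the data set optimised it). How do the two sides compare? The calculation gives a reaction energy of -55.1 kcal/mol in electronic energy with zero-point energy at B97-D3/def2-mSVP in the gas phase (between the two sides as the data set optimised them). And the way back? For that the calculation gives a 101.1 kcal/mol reverse barrier in electronic energy with zero-point energy at B97-D3/def2-mSVP in the gas phase (above the product as the data set optimised it).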